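`C1CO[B:8]([CH2:4][CH:3]=[CH2:9])O1.N#C[C:5](C#N)=[O:2]`

Two bonds have to be made, C9-C5 and B8-O2, and one has to be broken, C4-B8, in the step `C1CO[B:8]([CH2:4][CH:3]=[CH2:9])O1.N#C[C:5](C#N)=[O:2]>>N#C[C:5](C#N)([CH2:9][CH:3]=[CH2:4])[O:2][B:8]1OCCO1`. The step drawn here, read from left to right, is an allylboration of a ketone with two like groups, in which the allyl group passes to the carbonyl carbon over a ring of six as boron passes to oxygen, giving a boron alkoxide. On the left, B8 stands in a five-membered ring with two oxygens and carries the allyl chain through C4, with the double bond between C3 and C9. The other molecule has C5 doubly bonded to O2 and carrying two cyano groups. On the right, C5 holds the two cyano groups, C9 and O2, and O2 is bound to B8. C3-C4 rises to a double bond, C9-C3 drops to a single bond, and O2-C5 drops to a single bond. At the transition state the reacting atoms form a ring of six atoms, a chair.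

How high is the pass between these two sides? When I write down its height, which kind of energy do I mean, and where do I start counting?

Energies are given in electronic energy at ωB97M-V/def2-TZVP//B3LYP-D3(BJ)/def2-SVP in the gas phase, unless something else is named, and a barrier is counted from the separated molecules. For the saddle point, the calculation gives a barrier of 6.2 kcal/mol in electronic energy above the separated molecules at ωB97M-V/def2-TZVP//B3LYP-D3(BJ)/def2-SVP in the gas phase. Zero-point energy is the vibrational energy that every molecule keeps even at the lowest possible temperature. With that term included, the step stands at a barrier of 7.4 kcal/mol in electronic energy with zero-point energy above the separated molecules at ωB97M-V/def2-TZVP//B3LYP-D3(BJ)/def2-SVP in the gas phase. Enthalpy is the next kind, and the step has a barrier of 6.4 kcal/mol in enthalpy above the separated molecules at ωB97M-V/def2-TZVP//B3LYP-D3(BJ)/def2-SVP in the gas phase. In free energy the same saddle point carries a barrier of 23.1 kcal/mol in free energy (harmonic, 1 atm) above the separated molecules at ωB97M-V/def2-TZVP//B3LYP-D3(BJ)/def2-SVP in the gas phase. Low modes are the next thing to handle, and the treatment after Grimme leaves a barrier of 22.2 kcal/mol in free energy (low modes after Grimme, 1 atm) above the separated molecules at ωB97M-V/def2-TZVP//B3LYP-D3(BJ)/def2-SVP in the gas phase. Then comes the standard state. The harmonic count at that other standard state gives a barrier of 21.3 kcal/mol in free energy (harmonic, 1 M) above the separated molecules at ωB97M-V/def2-TZVP//B3LYP-D3(BJ)/def2-SVP in the gas phase. The Grimme count there gives a barrier of 20.3 kcal/mol in free energy (low modes after Grimme, 1 M) above the separated molecules at ωB97M-V/def2-TZVP//B3LYP-D3(BJ)/def2-SVP in the gas phase.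

All of these counts begin at the separated molecules. From the complex that the two molecules form, the saddle point has a barrier of 14.2 kcal/mol in electronic energy above the complex of the two partners at ωB97M-V/def2-TZVP//B3LYP-D3(BJ)/def2-SVP in the gas phase. The free-energy count from the same complex comes to a barrier of 18.4 kcal/mol in free energy (harmonic, 1 atm) above the complex of the two partners at ωB97M-V/def2-TZVP//B3LYP-D3(BJ)/def2-SVP in the gas phase. How far apart do the two starting points lie? Counted from the complex of the two partners the barrier in electronic energy at B3LYP-D3(BJ)/def2-SVP in the gas phase is 11.3 kcal/mol higher than counted from the separated molecules. Keep basis-set superposition in mind: with a double-zeta basis, partners that sit close use each other's basis functions, so the complex and the saddle point both come out a few kcal/mol too low relative to the separated molecules.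

Where does the step lead? The step shows a -34.4 kcal/mol reaction energy in electronic energy between the minima at the two ends of the path at B3LYP-D3(BJ)/def2-SVP in the gas phase. The path has a -38.8 kcal/mol reaction energy in electronic energy between the minima at the two ends of the path at ωB97M-V/def2-TZVP//B3LYP-D3(BJ)/def2-SVP in the gas phase.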